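Two bonds have to be made in `Br[C:4]([CH:5]=[CH2:2])=[CH2:3].N#C[C:9]#[C:8]C#N>>N#C[C:9]1=[C:8](C#N)[CH2:3][C:4](Br)=[CH:5][CH2:2]1`: C2-C9 and C3-C8. No bond is drawn as breaking outright. Around the two new bonds, C2-C5 drops to a single bond, C4-C3 drops to a single bond and C5-C4 rises to a double bond. C9-C8 goes from a triple bond to a double bond. The bromine stays on C4, and a cyano group stays on each of C8 and C9. The drawn product holds a six-membered ring, running through C2, C5, C4, C3, C8 and C9.

As drawn, from left to right, this step is a Diels-Alder reaction with an alkyne as the dienophile.

How high is the barrier of this step, and does one saddle point carry one number or several? What does the kind of energy do to that number, and what does the level of theory do to it?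

An energy needs a convention before it can be quoted. Here the level is ωB97M-V/def2-TZVP//B3LYP-D3(BJ)/def2-SVP in the gas phase, energies are told in electronic energy and a barrier is measured from the separated molecules, save where something else is named. On that footing the saddle point has a barrier of 16.9 kcal/mol in electronic energy above the separated molecules at ωB97M-V/def2-TZVP//B3LYP-D3(BJ)/def2-SVP in the gas phase.

Does zero-point energy move that figure? The same saddle point carries a barrier of 17.8 kcal/mol in electronic energy with zero-point energy above the separated molecules at ωB97M-V/def2-TZVP//B3LYP-D3(BJ)/def2-SVP in the gas phase. As a shift, the barrier, counted from the separated molecules, moves by 0.9 kcal/mol when electronic energy with zero-point energy takes the place of electronic energy at B3LYP-D3(BJ)/def2-SVP in the gas phase: the two values count as about the same.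

What of enthalpy? The calculation arrives at a barrier of 17.2 kcal/mol in enthalpy above the separated molecules at ωB97M-V/def2-TZVP//B3LYP-D3(BJ)/def2-SVP in the gas phase. As a shift, the barrier, counted from the separated molecules, moves by 0.3 kcal/mol when enthalpy takes the place of electronic energy at B3LYP-D3(BJ)/def2-SVP in the gas phase: the two values count as about the same.

And free energy, the next kind along? This step has a barrier of 28.6 kcal/mol in free energy (harmonic, 1 atm) above the separated molecules at ωB97M-V/def2-TZVP//B3LYP-D3(BJ)/def2-SVP in the gas phase. Put as a shift, the barrier, counted from the separated molecules, rises by 11.7 kcal/mol when free energy (harmonic, 1 atm) takes the place of electronic energy at B3LYP-D3(BJ)/def2-SVP in the gas phase.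

Does the treatment of the low modes count? Another treatment yields a barrier of 29.3 kcal/mol in free energy (low modes after Grimme, 1 atm) above the separated molecules at ωB97M-V/def2-TZVP//B3LYP-D3(BJ)/def2-SVP in the gas phase. Seen as a shift, the barrier, counted from the separated molecules, rises by 12.4 kcal/mol when free energy (low modes after Grimme, 1 atm) takes the place of electronic energy at B3LYP-D3(BJ)/def2-SVP in the gas phase.

One choice remains within the free energy. A free energy for dissolved species is referred to a standard state, the fixed concentration at which each species is counted. What does that reference do to the barrier? With harmonic modes the saddle point has a barrier of 26.7 kcal/mol in free energy (harmonic, 1 M) above the separated molecules at ωB97M-V/def2-TZVP//B3LYP-D3(BJ)/def2-SVP in the gas phase. Seen as a shift, the barrier, counted from the separated molecules, rises by 9.8 kcal/mol when free energy (harmonic, 1 M) takes the place of electronic energy at B3LYP-D3(BJ)/def2-SVP in the gas phase. With the low modes after Grimme the calculation reaches a barrier of 27.4 kcal/mol in free energy (low modes after Grimme, 1 M) above the separated molecules at ωB97M-V/def2-TZVP//B3LYP-D3(BJ)/def2-SVP in the gas phase. Here, the barrier, counted from the separated molecules, rises by 10.5 kcal/mol when free energy (low modes after Grimme, 1 M) takes the place of electronic energy at B3LYP-D3(BJ)/def2-SVP in the gas phase.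

The geometries now stay as they are, and only the method of the energy changes. What does each level give? On the geometries optimised at B3LYP-D3(BJ)/def2-SVP, the saddle point's and those of the minima on both sides, the barrier in electronic energy above the separated molecules in the gas phase comes to 12.3 kcal/mol at B3LYP-D3(BJ)/def2-SVP, 10.9 kcal/mol at B3LYP-D3(BJ)/6-31G(d), 14.7 kcal/mol at M06-2X/6-31G(d), 17.6 kcal/mol at ωB97X-D/def2-TZVP and 16.9 kcal/mol at ωB97M-V/def2-TZVP.

How does each stand against the geometry's own level? From B3LYP-D3(BJ)/def2-SVP to B3LYP-D3(BJ)/6-31G(d)//B3LYP-D3(BJ)/def2-SVP the barrier, counted from the separated molecules, falls by 1.4 kcal/mol; both barriers are in electronic energy in the gas phase. Next, from B3LYP-D3(BJ)/def2-SVP to M06-2X/6-31G(d)//B3LYP-D3(BJ)/def2-SVP the barrier, counted from the separated molecules, rises by 2.4 kcal/mol; both barriers are in electronic energy in the gas phase. Then, from B3LYP-D3(BJ)/def2-SVP to ωB97X-D/def2-TZVP//B3LYP-D3(BJ)/def2-SVP the barrier, counted from the separated molecules, rises by 5.3 kcal/mol; both barriers are in electronic energy in the gas phase.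

Where does the step lead, once C2-C9 and C3-C8 stand and the ring is closed?

The step has a reaction energy of -63.9 kcal/mol in electronic energy between the minima at the two ends of the path at B3LYP-D3(BJ)/def2-SVP in the gas phase.

The step shows a reaction energy of -68.5 kcal/mol in electronic energy between the minima at the two ends of the path at ωB97M-V/def2-TZVP//B3LYP-D3(BJ)/def2-SVP in the gas phase.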